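A: The forecaster's first thought on seeing `N[C:8](=O)[NH:4]O[C:9](O)=[O:3]` and `N[C:8](=O)[O:3][C:9]1(O)O[NH:4]1` was an acyl transfer. It pictured C8 sliding from N4 across to O3 through a cyclic arrangement.

B: Let me read the drawing for myself. In the reactant C8 carries an amino group, a carbonyl oxygen and N4. N4 is joined through an oxygen to C9, and C9 carries a hydroxyl group and the carbonyl oxygen O3. What does the product show?

A: N4-C8 breaks and C8-O3 forms, so the carbamoyl group ends up on oxygen. N4-C9 forms as well. N4, C9 and the oxygen between them then make a three-membered ring in the drawn product, and C9-O3 drops to a single bond.

B: And the reacting atoms at the saddle point?

A: C8, N4, C9 and O3, a ring of four atoms.

B: How did the forecaster get from there to a barrier?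

A: The forecaster reasoned that the conjugation between N4 and the carbonyl group on C8 would have to be given up. It reasoned that the carbonyl group on C9 would be sacrificed too, and that the small ring with its nitrogen-oxygen bond would be costly to build. The forecaster thought the amino group on C8 and the hydroxyl group on C9 could offer some help, but it expected that help to fall short of the cost.

B: So a step expected to go energetically upward?

A: Yes, the forecaster expected a product that would lie above the reactant, and it inferred that the transition state should look like the product. For the lengths, it expected N4-C8 to be stretched a good way. It expected C8-O3 to have closed in, though it should still stand short of its final length.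

B: Then the geometry. Where does the breaking bond start, and where is it at the saddle point?

A: The optimised structures have an N4-C8 distance of 1.41 Å at the reactant end of the path and then an N4-C8 distance of 1.91 Å at the transition state. On that length, the forecast of 1.98 Å for N4-C8 is 0.07 Å longer than the calculated value and counts as a hit.

B: And the new bond to oxygen?

A: The computed saddle point shows a C8-O3 distance of 1.92 Å, and the path ends with a C8-O3 distance of 1.41 Å at the product end of the path. The blind forecast of 1.85 Å for C8-O3 at the transition state is 0.07 Å shorter than the calculated value and counts as a hit.

B: What about the ring closure at C9?

A: There the calculation finds an N4-C9 distance of 1.45 Å, against an N4-C9 distance of 1.41 Å at the product end of the path.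

B: Lengths are one measure. How far have the bonds come in bond order?

A: A convention before that: bond orders are Wiberg bond orders in the IAO basis and charges are IAO charges, at B3LYP-D3(BJ)/def2-SVP. By this measure N4-C9 stands at 86% of its change in bond order at the transition state, while N4-C8 stands at 63% of its change in bond order. For the third bond, C8-O3 stands at 38% of its change in bond order.

B: And over the three of them?

A: On average the three forming and breaking bonds stand at 62% of their change in bond order. The same analysis gives a synchronicity of 0.81 at the transition state, and along the path the bonds change in one stage.

B: Where on the path does that put the saddle point?

A: As to its position, the blind forecast that the transition state would be late holds: the saddle point is late.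

B: Do the charges on C8 and O3 move between reactant and saddle point?

A: For the migrating carbon the calculation has C8 with a charge of 0.51 e at the reactant end of the path and C8 with a charge of 0.57 e at the transition state. The receiving oxygen appears as O3 with a charge of -0.46 e at the reactant end of the path and O3 with a charge of -0.56 e at the transition state.

B: Now the energies. On what footing?

A: For the energies, what follows is electronic energy at ωB97M-V/def2-TZVP on geometries from B3LYP-D3(BJ)/def2-SVP in the gas phase wherever nothing else is named, with each barrier counted from the minimum at the reactant end of the path. Between the two ends the computed path has a 30.9 kcal/mol reaction energy in electronic energy between the minima at the two ends of the path at ωB97M-V/def2-TZVP//B3LYP-D3(BJ)/def2-SVP in the gas phase.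

B: And how high is the climb to the four-membered saddle point?

A: The result is a 69.4 kcal/mol barrier in electronic energy above the minimum at the reactant end of the path at ωB97M-V/def2-TZVP//B3LYP-D3(BJ)/def2-SVP in the gas phase.

B: How does the forecast stand against it?

A: In size and direction, the blind forecast of 50.0 kcal/mol for the barrier in electronic energy above the minimum at the reactant end of the path at ωB97M-V/def2-TZVP//B3LYP-D3(BJ)/def2-SVP in the gas phase lies 19.4 kcal/mol under the calculated value.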